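Which groups sit at the reacting atoms of `C#[C:9][CH2:7][NH:3]C(C)=O`? C7 is a methylene carbon bearing two hydrogens, one of them H7. On one side it is bonded to C9, the inner carbon of a terminal alkyne. On the other it is bonded to N3, an amide nitrogen that bears one hydrogen and an acetyl group. The step as drawn is `C#[C:9][CH2:7][NH:3]C(C)=O>>[H]/[C-:7]=[NH+:3]/C(C)=O.C#[CH:9]`. The class of this step gathers steps that start from one molecule, drawn from two public data sets and recomputed at one level, in each of which, as here, a carbon-hydrogen bond forms, a carbon-carbon bond breaks, a carbon-hydrogen bond breaks and a carbon-nitrogen single bond becomes a double bond. Membership goes by the changing bonds and by which of them share an atom, not by what else the molecule bears; the largest member has 10 non-hydrogen atoms.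

Where does H7 end up? C7-H7 breaks and C9-H7 forms, which places H7 on the alkyne carbon C9.

What becomes of the carbon chain? C7-C9 breaks, and the reactant parts into two molecules. One of them is `C#[CH:9]`, in which C9 now bears the former H7. At the saddle point, C7, C9 and H7 form a three-membered ring, and N3 lies outside it.

What is new in the other product, `[H]/[C-:7]=[NH+:3]/C(C)=O`? C7-N3 rises to a double bond. C7 now bears one hydrogen and a formal negative charge. N3 bears a formal positive charge beside its hydrogen and the acetyl group.

Measured from the minimum at the reactant end of the path, the two barriers share one level, B3LYP-D3(BJ)/def2-SVP in the gas phase, which also gave geometries and harmonic frequencies; in this class one molecule passes through the saddle point. Zero-point energy is what a molecule's vibrations keep at absolute zero; a barrier takes in its change from starting point to saddle point. A correction of -5.1 kcal/mol leads from this step's barrier of 89.8 kcal/mol in electronic energy to 84.7 kcal/mol with zero-point energy. Counted over 89 of the class's steps, the correction has a median of -5.0 kcal/mol; the middle four fifths reach from -5.6 kcal/mol to -4.2 kcal/mol; the step told here lies inside that range. To estimate a further step of this class, take 5.0 kcal/mol off its electronic barrier and expect to be within 0.8 kcal/mol, as for at least four in five counted steps. On this step the rule predicts 84.8 kcal/mol, the calculation finds 84.7 kcal/mol, 0.1 kcal/mol away, inside the margin.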